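`CC(C)[C:2]1=[CH:8][CH:1]=[C:9](C)[CH2:5][S:3](=O)(=O)[CH2:7]1`

C7-S3 and C5-S3 are the two bonds that have to break in `CC(C)[C:2]1=[CH:8][CH:1]=[C:9](C)[CH2:5][S:3](=O)(=O)[CH2:7]1>>CC(C)[C:2](/[CH:8]=[CH:1]\[C:9](C)=[CH2:5])=[CH2:7].O=[S:3]=O`, and the drawing shows no new bond between atoms that were apart in the reactant. As drawn, from left to right, this step is a cheletropic loss of sulfur dioxide from a 2,7-dihydrothiepine 1,1-dioxide to a hexa-1,3,5-triene whose middle double bond is cis along the chain.

The reactant is a seven-membered ring that holds sulfur. S3 carries two oxygen atoms and is joined to the two methylene carbons, C5 and C7. Going round from C7, the ring runs through C2, which bears the isopropyl group, then through C8 and C1, which carry one hydrogen each, then through C9, which bears the methyl group, and back through C5 to S3. The ring holds two double bonds, C2-C8 and C1-C9, linked through C8-C1.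

S3 leaves with its two oxygen atoms as sulfur dioxide, and what remains is an open chain with methylene ends at C5 and C7. The isopropyl group stays on C2, the methyl group stays on C9, and no hydrogen atom changes its place in the drawing. The double bonds do move. C2-C8 drops to a single bond, and so does C1-C9. C7-C2 rises to a double bond, as do C8-C1 and C9-C5.

For the path itself, unless something else is named, an energy here is an electronic energy at B3LYP-D3(BJ)/def2-SVP in the gas phase, and a barrier is counted from the minimum at the reactant end of the path. By bond order is meant the Wiberg bond order in the IAO basis. Along the path the bonds change in one stage. The atoms to look at are S3 and its two neighbours, C5 and C7. 26% into the stretch of the path in which the bonds change, the electronic energy at B3LYP-D3(BJ)/def2-SVP in the gas phase stands at 16.0 kcal/mol above the minimum at the reactant end of the path; C7-S3 is 1.92 Å long (bond order 0.65), C5-S3 is 2.19 Å long (0.49).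

For the loss of S3 from C5 and C7, where does the transition state lie on the path? The transition state comes at 52% of the stretch of the path in which the bonds change.

How high does the barrier to breaking C7-S3 and C5-S3 come out? The calculation arrives at a barrier of 22.4 kcal/mol in electronic energy above the minimum at the reactant end of the path at B3LYP-D3(BJ)/def2-SVP in the gas phase. Beside it stands a barrier of 38.5 kcal/mol in electronic energy above the minimum at the reactant end of the path at ωB97M-V/def2-TZVP//B3LYP-D3(BJ)/def2-SVP in the gas phase.

How far have C7-S3 and C5-S3 come at the transition state, counted in bond order? The two breaking bonds have made 61% of their change in bond order at the transition state, on average: by that measure (under 40% early, over 60% late) it is late; where it lies on the way, in per cent of the stretch, is another measure.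

What do C7-S3 and C5-S3 measure at the transition state? 52% into the stretch of the path in which the bonds change, the electronic energy at B3LYP-D3(BJ)/def2-SVP in the gas phase stands at 22.4 kcal/mol above the minimum at the reactant end of the path; C7-S3 is 2.17 Å long (bond order 0.39), C5-S3 is 2.49 Å long (0.21). The point at 52% of that stretch is not the path's end: its energy stands 8.5 kcal/mol above the minimum at the product end of the path. For the step as a whole, the calculation finds a reaction energy in electronic energy between the minima at the two ends of the path at B3LYP-D3(BJ)/def2-SVP in the gas phase that comes to 13.9 kcal/mol. For steps of this kind the more reliable ωB97M-V/def2-TZVP puts the reaction energy about 10 kcal/mol higher than B3LYP-D3(BJ)/def2-SVP does, which would make it about +24 kcal/mol for this step.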